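In `C[C:2]([CH3:7])=[CH:9][CH-:1][N+:5]#[C:6]C#N>>C[C:2](=[CH2:7])/[CH:9]=[CH:1]\[N:5]=[CH:6]\C#N`, the bond H7-C7 has to break and the bond H7-C6 has to form. As drawn, from left to right, this step is a [1,6] shift of hydrogen from a methyl group, cis to the dipole on the far carbon of the vinyl group, to the nitrile carbon of a C-vinyl nitrile ylide, giving a 2-azatriene. The hydrogen H7 starts on C7, a methyl carbon attached to C2, and ends on C6, the carbon that carries the cyano group and stands in a formal triple bond to N5 in the reactant. Between these two carbons the chain runs through C2, C9, C1 and N5, with the formal negative charge on C1 and the formal positive charge on N5. The drawn product carries neither charge. Along that chain, C7-C2 rises to a double bond, C2-C9 drops to a single bond, C9-C1 rises to a double bond and N5-C6 drops to a double bond. How high is the barrier to this hydrogen transfer? What happens to that number when the kind of energy changes, and from which point is it counted?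

Unless something else is named, barriers are counted from the reactant at its lowest located minimum and given in electronic energy, in the gas phase, at ωB97M-V/def2-TZVP//B3LYP-D3(BJ)/def2-SVP. The hydrogen transfer faces a barrier of 16.2 kcal/mol above the reactant at its lowest located minimum, in electronic energy at ωB97M-V/def2-TZVP//B3LYP-D3(BJ)/def2-SVP in the gas phase. Zero-point energy is the vibrational energy that a molecule retains even in its lowest vibrational state. With that term in the count, the step has a barrier of 13.8 kcal/mol above the reactant at its lowest located minimum, in electronic energy with zero-point energy at ωB97M-V/def2-TZVP//B3LYP-D3(BJ)/def2-SVP in the gas phase. At B3LYP-D3(BJ)/def2-SVP in the gas phase, electronic energy with zero-point energy in place of electronic energy lowers the barrier, counted from the reactant at its lowest located minimum, by 2.4 kcal/mol. Enthalpy is the next kind of energy, and here the step has a barrier of 13.0 kcal/mol above the reactant at its lowest located minimum, in enthalpy at ωB97M-V/def2-TZVP//B3LYP-D3(BJ)/def2-SVP in the gas phase. At B3LYP-D3(BJ)/def2-SVP in the gas phase, enthalpy in place of electronic energy lowers the barrier, counted from the reactant at its lowest located minimum, by 3.2 kcal/mol. Free energy comes next, and the step has a barrier of 15.1 kcal/mol above the reactant at its lowest located minimum, in free energy (harmonic, 1 atm) at ωB97M-V/def2-TZVP//B3LYP-D3(BJ)/def2-SVP in the gas phase. The treatment of the low modes is the next choice, and it gives a barrier of 14.7 kcal/mol above the reactant at its lowest located minimum, in free energy (low modes after Grimme, 1 atm) at ωB97M-V/def2-TZVP//B3LYP-D3(BJ)/def2-SVP in the gas phase. A further choice concerns the standard state. The harmonic treatment then gives a barrier of 15.1 kcal/mol above the reactant at its lowest located minimum, in free energy (harmonic, 1 M) at ωB97M-V/def2-TZVP//B3LYP-D3(BJ)/def2-SVP in the gas phase. The treatment of the low modes in that same state gives a barrier of 14.7 kcal/mol above the reactant at its lowest located minimum, in free energy (low modes after Grimme, 1 M) at ωB97M-V/def2-TZVP//B3LYP-D3(BJ)/def2-SVP in the gas phase.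

The starting point is a separate question. The minimum at the reactant end of the path offers a second zero for the count. The step has a barrier of 16.0 kcal/mol above the minimum at the reactant end of the path, in electronic energy at ωB97M-V/def2-TZVP//B3LYP-D3(BJ)/def2-SVP in the gas phase.

Where does the step lead? The path ends at `[CH2:7]=[C:2](C)/[CH:9]=[CH:1]\[N:5]=[CH:6]\C#N`, in which the former H7 is bonded to C6. The step has a -19.1 kcal/mol reaction energy between the minima at the two ends of the path, in electronic energy at ωB97M-V/def2-TZVP//B3LYP-D3(BJ)/def2-SVP in the gas phase. The path shows a -12.6 kcal/mol reaction energy between the minima at the two ends of the path, in electronic energy at B3LYP-D3(BJ)/def2-SVP in the gas phase.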